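Let me start with what is drawn. The cyanomethyl member is `Br[c:2]1[cH:5][cH:8]o[cH:9]1.N#CC/[N:3]=[CH:1]/c1ccccc1>>N#CC[N:3]1[C@H:9]2O[C@H:8]([CH:5]=[C:2]2Br)[C@H:1]1c1ccccc1`. On one side I have the furan ring `Br[c:2]1[cH:5][cH:8]o[cH:9]1`. Bromine sits on C2. C2 is bonded to C9, and C9 is a reacting atom. C8 is the other reacting carbon of the ring, and C8 and C9 are both bonded to the ring oxygen. On the other side I have `N#CC/[N:3]=[CH:1]/c1ccccc1`, with phenyl on C1 and the cyanomethyl group on N3. Two bonds must form: C8-C1 and C9-N3. C1-N3 drops to a single bond. C5-C2 rises to a double bond, while C8-C5 and C2-C9 each drop to a single bond.

The second member takes `FC(F)(F)/[N:3]=[CH:1]/c1ccccc1` as its partner. Same furan, same phenyl. One thing differs: the trifluoromethyl group stands on N3 in place of the cyanomethyl group. That puts the change directly on an atom that gains a bond.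

I have three questions. How high is the barrier in each member? What happens at C9-N3, the bond that N3 gains? What happens at C8-C1, the bond at the carbon that carries phenyl?

Barriers now. I fix my terms: unless the sentence names something else, read every energy as electronic energy at ωB97M-V/def2-TZVP on geometries from B3LYP-D3(BJ)/def2-SVP in the gas phase and every barrier as measured from the separated molecules. Across the pair, going from the trifluoromethyl member to the cyanomethyl member raises the barrier in electronic energy above the separated molecules at ωB97M-V/def2-TZVP//B3LYP-D3(BJ)/def2-SVP in the gas phase by 3.3 kcal/mol, from 23.1 kcal/mol to 26.4 kcal/mol. The calculation has a second pair of barriers as well: the barrier in electronic energy above the separated molecules at B3LYP-D3(BJ)/def2-SVP in the gas phase for the trifluoromethyl member, 21.1 kcal/mol, is lower than that for the cyanomethyl member, 23.2 kcal/mol.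

Now I go to the transition states and take the bonds one at a time. The group stands on N3. The bond to ask about now is C9-N3. How long is it in each member? C9-N3 at the transition state of the cyanomethyl member, 1.89 Å, is shorter than that bond at the transition state of the trifluoromethyl member, 2.05 Å. To go beyond lengths I need a measure: bond orders are Wiberg bond orders in the IAO basis, at B3LYP-D3(BJ)/def2-SVP. How much of its change has C9-N3 made? The share of its change in bond order that C9-N3 has made at the transition state of the cyanomethyl member, 54%, is larger than that at the transition state of the trifluoromethyl member, 44%.

Now C8-C1, the bond from the ring carbon to the carbon that carries phenyl. How long is it? C8-C1 at the transition state of the trifluoromethyl member, 1.98 Å, is shorter than that bond at the transition state of the cyanomethyl member, 2.10 Å. How much of its change has it made? The share of its change in bond order that C8-C1 has made at the transition state of the cyanomethyl member, 48%, is smaller than that at the transition state of the trifluoromethyl member, 56%.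

Where do the two saddle points stand on the path? The transition state is central in both members. Where does the step end for each member? The reaction energy in electronic energy between the separate, relaxed molecules of the two sides at ωB97M-V/def2-TZVP//B3LYP-D3(BJ)/def2-SVP in the gas phase for the cyanomethyl member, -2.8 kcal/mol, is higher than that for the trifluoromethyl member, -4.6 kcal/mol.

Does the C9-N3 distance at the transition state go along with the barrier in this pair?

In this pair the lower barrier in electronic energy above the separated molecules at ωB97M-V/def2-TZVP//B3LYP-D3(BJ)/def2-SVP in the gas phase goes with the longer C9-N3 distance at the transition state.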